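`[CH2:3]=[N+:5]=[N-:8].CS(=O)(=O)[C:1](C)=[CH2:2]`

In each of the twelve members the alkene bears two groups on C1, a methyl group that is the same throughout and the group that varies, while C2 is a bare methylene end. The partner is always `[CH2:3]=[N+:5]=[N-:8]`, with a methylene end at C3, a terminal nitrogen at N8, and N5 between them. The varied group thus stands directly on a reacting atom, and the methyl group shares that carbon with it.

The methylsulfonyl member can stand for the change common to all: `[CH2:3]=[N+:5]=[N-:8].CS(=O)(=O)[C:1](C)=[CH2:2]>>CS(=O)(=O)[C@:1]1(C)[N:8]=[N:5][CH2:3][CH2:2]1`. Two bonds form, C3-C2 and N8-C1, and the reacting atoms C1, C2, C3, N5 and N8 make up a ring of five atoms at the transition state. In the same step C2-C1 drops to a single bond, and C3-N5 drops to a single bond. The product, `C[C@:1]1(S(C)(=O)=O)[CH2:2][CH2:3][N:5]=[N:8]1`, is a five-membered ring with a nitrogen-nitrogen double bond, and C1 is now a ring carbon bearing the methyl group and the varied group.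

The members sort by the atom that joins the varied group to C1. Sulfur does so in the methylsulfonyl member, `C=C(C)S(C)(=O)=O`, with two oxygens on that sulfur, and in the methylthio member, `C=C(C)SC`, with none. Nitrogen does so in the nitro, acetamido and acetyl(methyl)amino members, `C=C(C)[N+](=O)[O-]`, `C=C(C)NC(C)=O` and `C=C(C)N(C)C(C)=O`. Oxygen does so in the methoxy and ethoxy members, `C=C(C)OC` and `C=C(C)OCC`. Carbon does so in the remaining five. In the hydroxymethyl and methoxymethyl members, `C=C(C)CO` and `C=C(C)COC`, that carbon bears an oxygen. In the formyl member, `C=C(C)C=O`, it is double-bonded to oxygen. The cyclopropyl and isopropyl members, `C=C(C)C1CC1` and `C=C(C)C(C)C`, carry carbon and hydrogen on it.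

The reacting atoms are thus shared, and the members differ in what is attached to C1. How high is the barrier across these groups? Which quantity at the transition state changes from member to member along with it?

For the heights, energies are given in electronic energy at ωB97M-V/def2-TZVP//B3LYP-D3(BJ)/def2-SVP in the gas phase, unless something else is named, and a barrier is counted from the separated molecules. The lowest barrier in electronic energy above the separated molecules at ωB97M-V/def2-TZVP//B3LYP-D3(BJ)/def2-SVP in the gas phase in the series is 9.4 kcal/mol, for the nitro member. The highest barriers in electronic energy above the separated molecules at ωB97M-V/def2-TZVP//B3LYP-D3(BJ)/def2-SVP in the gas phase in the series are about the same: 23.6 kcal/mol for the methoxy member and 23.5 kcal/mol for the ethoxy member. Among the sulfur groups stands an 11.8 kcal/mol barrier in electronic energy above the separated molecules at ωB97M-V/def2-TZVP//B3LYP-D3(BJ)/def2-SVP in the gas phase for the methylsulfonyl member. Across two groups of joining atoms, the barrier in electronic energy above the separated molecules at ωB97M-V/def2-TZVP//B3LYP-D3(BJ)/def2-SVP in the gas phase for the hydroxymethyl member, 17.3 kcal/mol, and that for the methylthio member, 16.6 kcal/mol, are about the same. Within the carbon-joined members, the barrier in electronic energy above the separated molecules at ωB97M-V/def2-TZVP//B3LYP-D3(BJ)/def2-SVP in the gas phase for the methoxymethyl member, 17.0 kcal/mol, is higher than that for the formyl member, 12.3 kcal/mol. Another pair from two groups gives this: the barrier in electronic energy above the separated molecules at ωB97M-V/def2-TZVP//B3LYP-D3(BJ)/def2-SVP in the gas phase for the cyclopropyl member, 17.6 kcal/mol, and that for the acetyl(methyl)amino member, 17.8 kcal/mol, are about the same. Among the nitrogen groups there remains a 15.8 kcal/mol barrier in electronic energy above the separated molecules at ωB97M-V/def2-TZVP//B3LYP-D3(BJ)/def2-SVP in the gas phase for the acetamido member. The carbon-joined set is completed by a 17.4 kcal/mol barrier in electronic energy above the separated molecules at ωB97M-V/def2-TZVP//B3LYP-D3(BJ)/def2-SVP in the gas phase for the isopropyl member.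

The state of the bonds and atoms at the saddle point needs a convention of its own: charges are IAO charges and bond orders are Wiberg bond orders in the IAO basis, at B3LYP-D3(BJ)/def2-SVP. How far has the change gone when the system crosses the saddle point? In the calculation, the transition state is early in all twelve members. Which of the two new bonds has come further in the nitro and formyl members? At the transition state of the nitro member, N8-C1 is less advanced than C3-C2. Alongside this stands a synchronicity of 0.67 at the transition state of the nitro member. For the second case, at the transition state of the formyl member, C3-C2 is further along than N8-C1. Beside it stands a synchronicity of 0.64 at the transition state of the formyl member.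

The varied group stands on C1, and N8 is the atom that bonds to C1. The next quantity to read is the charge on N8, group by group. For sulfur as the joining atom the calculation has N8 with a charge of -0.11 e at the transition state of the methylsulfonyl member and N8 with a charge of -0.12 e at the transition state of the methylthio member. With nitrogen on C1 stand N8 with a charge of -0.06 e at the transition state of the nitro member, N8 with a charge of -0.14 e at the transition state of the acetamido member and N8 with a charge of -0.12 e at the transition state of the acetyl(methyl)amino member. With oxygen on C1 stand N8 with a charge of -0.16 e at the transition state of the ethoxy member and N8 with a charge of -0.16 e at the transition state of the methoxy member. The carbon-joined members bearing oxygen show N8 with a charge of -0.07 e at the transition state of the formyl member, N8 with a charge of -0.14 e at the transition state of the hydroxymethyl member and N8 with a charge of -0.11 e at the transition state of the methoxymethyl member. The two remaining carbon-joined members show N8 with a charge of -0.12 e at the transition state of the cyclopropyl member and N8 with a charge of -0.12 e at the transition state of the isopropyl member.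

Does the charge on N8 go along with the barrier here?

Among the twelve members, in thirty-three of the thirty-four pairs that differ in both, the lower barrier in electronic energy above the separated molecules at ωB97M-V/def2-TZVP//B3LYP-D3(BJ)/def2-SVP in the gas phase goes with the less negative charge on N8 at the transition state, in the other one with the more negative; in fifteen further pairs the barrier differs though that charge does not.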